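Which bonds does the step `CC(C)C[C:7]1=[CH:3]CCC[C@@H:9]1[N:5]=[N+:8]=[N-:4]>>CC(C)C[C:7]1=[CH:9]CCC[C@H:3]1[N:4]=[N+:8]=[N-:5]` make and break, and what stands at its reacting atoms?

As drawn, from left to right, this step is a [3,3]-sigmatropic shift of an allylic azide (Winstein rearrangement).

The two sides of this step are mirror images of one molecule, which a drawing without stereo marks does not show: the step is degenerate.

N4-C3 is the new bond on the product side, and N5-C9 is the bond that is gone. The reactant is a cyclohexene: a ring of six carbon atoms, in which C7-C3 is the double bond and three methylene groups link C3 to C9. C9 closes the ring onto C7. It carries one hydrogen and the azide group, which is bonded through N5 and runs on to N8 and the terminal N4; N8 bears the positive formal charge and N4 the negative one. C3 carries one hydrogen. C7 carries no hydrogen, and its substituent is an isobutyl group, whose methylene end is bonded to the ring. The product is again an azide on a cyclohexene ring. C7-C3 drops to a single bond and C9-C7 rises to a double bond. C3 now carries the azide group through N4, with N8 next along the chain and N5 at the terminal position, bearing the negative formal charge.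

One set of geometries, optimised at B3LYP-D3(BJ)/def2-SVP, serves both levels; electronic energies in the gas phase are used throughout; reaction energies are differences between the reactant and the product, each at its lowest located minimum.

At M06-2X/def2-TZVP this step's reaction energy is 0.4 kcal/mol; at ωB97M-V/def2-TZVP it is 0.2 kcal/mol: the reaction energy shifts by -0.2 kcal/mol.

Over 108 counted steps of this class, the same change of level shifts the reaction energy by -0.7 kcal/mol in the median, by -1.0 kcal/mol to -0.1 kcal/mol in eight of ten; this step is not among those counted; it lies inside that span.

As to a further step of the class, the class's rule gives that step's reaction energy at ωB97M-V/def2-TZVP as the one at M06-2X/def2-TZVP less 0.7 kcal/mol, with a margin of 0.6 kcal/mol, as far as that span reaches from the median; it is the shift's spread that the margin measures: how near either level comes to the true value is another matter.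

On this step: 0.4 kcal/mol less 0.7 kcal/mol gives -0.3 kcal/mol; the value computed at ωB97M-V/def2-TZVP is 0.2 kcal/mol, 0.5 kcal/mol away, inside the margin.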